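What happens in `C=[C:8]([C:7](O)=[C:5]=O)[CH2:3]C>>C=[C:8]=[C:7](O)[C:5](=O)[CH2:3]C`, and how much does its barrier depend on the kind of calculation behind it?

Start with the bonds: C3-C5 has to be made and C3-C8 has to be broken. Its class: steps of two public data sets, computed anew, in which bonds between the same elements form, break and change their order in the same pattern.

Now take the reactant, `C=[C:8]([CH2:3]C)[C:7](O)=[C:5]=O`, piece by piece. C8 carries a terminal methylene group through a double bond, and it is singly bonded to C7 and to C3. C3 is the methylene carbon of an ethyl group, so the ethyl group hangs on C8 through C3-C8. C7 bears a hydroxyl group and is doubly bonded to C5. C5 also carries a doubly bonded oxygen, so two cumulated double bonds meet at C5, and the molecule is a ketene. Its C7 end bears the hydroxyl group and the alkene carbon C8.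

C8, C7 and C5 form a chain, and the ethyl group is what changes place along it: it departs from C8 and arrives at C5, with C7 between the two. Its methyl end plays no part in the bond changes. No hydrogen changes place, and the hydroxyl group stays on C7. At the saddle point, the reacting atoms C3, C5, C7 and C8 form a ring of four atoms.

In the same step, C7-C8 rises to a double bond and C7-C5 drops to a single bond. The product, `C=[C:8]=[C:7](O)[C:5](=O)[CH2:3]C`, is an allene: the terminal methylene group, C8 and C7 are joined by two cumulated double bonds, and C5 is now a ketone carbon bearing the ethyl group.

On geometries from B3LYP-D3(BJ)/def2-SVP throughout: electronic energies in the gas phase, with barriers from the minimum at the reactant end of the path. This step's barrier reads 77.2 kcal/mol at M06-2X/def2-TZVP and 76.5 kcal/mol at ωB97M-V/def2-TZVP, a move by -0.7 kcal/mol. Its class, 808 steps computed alike, has a median of +0.4 kcal/mol for that change, with eight of ten from -1.1 kcal/mol to +2.2 kcal/mol: this step lies inside that span. A small median move, +0.4 kcal/mol: what counts on a next step of this class computed alike is the allowance, 1.8 kcal/mol around the barrier at M06-2X/def2-TZVP with the median added: it held in eight of ten or more of these steps. For this step too the sum came within the allowance: 77.6 kcal/mol, 1.1 kcal/mol from its barrier at ωB97M-V/def2-TZVP; taken as it is, the barrier at M06-2X/def2-TZVP misses that at ωB97M-V/def2-TZVP by 0.7 kcal/mol; this step is one of the 808 steps counted.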